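`C[Si](C)(C)[C:9](=[CH2:7])[CH2:3][O:6][C:8](C)=[S:2]`

The drawing puts a trimethylsilyl group on C9 and a methyl group on C8: `C[Si](C)(C)[C:9](=[CH2:7])[CH2:3][O:6][C:8](C)=[S:2]>>C[Si](C)(C)[C:9]([CH2:7][S:2][C:8](C)=[O:6])=[CH2:3]`. As drawn, from left to right, this step is a [3,3] rearrangement of an O-allylic thiono compound to the S-allylic thiolo compound, drawn as one step. In the reactant, C9 is the middle carbon of the allyl unit, with a double bond to the methylene carbon C7 and a single bond to the methylene carbon C3. C3 carries O6, and O6 links it to C8, which is double-bonded to S2. The product is the isomer with sulfur on the allyl unit in place of oxygen, and with O6 as the carbonyl oxygen on C8. The new bond S2-C7 forms at the methylene end that carried the double bond, and O6-C3 breaks at the other methylene end. Within the allyl unit, C3-C9 rises to a double bond and C9-C7 drops to a single bond. Around C8, S2-C8 drops to a single bond and C8-O6 rises to a double bond. The reacting atoms form a ring of six atoms at the saddle point, in the chair form. Each barrier stands above the reactant at its lowest located minimum; the barriers told here are electronic energies, all at B3LYP-D3(BJ)/def2-SVP; the geometries are those optimised in the gas phase, and a solvent model enters by single-point energies on them. The barrier of this step is 28.6 kcal/mol in the gas phase, 27.7 kcal/mol in a conductor-like polarizable continuum model of toluene, a shift of -0.9 kcal/mol with the change of medium. Looking at all 367 counted steps of this class, the shift of the barrier has -0.9 kcal/mol as its median and -1.3 kcal/mol to -0.3 kcal/mol as the span of eight in ten; this step is one of the counted; it lies within that span. Should a further step of the class come up, the barrier in the conductor-like model of toluene is estimated as the one in the gas phase less 0.9 kcal/mol, plus or minus 0.6 kcal/mol, the farthest that the span runs from its median; what the margin covers is the shift's spread among the counted steps, not a model's error; the margin of this class is larger than half of its median shift (0.6 kcal/mol against 0.9 kcal/mol): in eight of ten counted steps the barrier shifts the same way, by -1.3 kcal/mol at one end and -0.3 kcal/mol at the other. For the step at hand, 28.6 kcal/mol less 0.9 kcal/mol gives 27.7 kcal/mol, the very value computed in the conductor-like model of toluene, to the tenth; had nothing been taken off, 0.9 kcal/mol would lie between the two.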